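On the left of `Clc1ccc([N:3]=[N+:5]=[N-:4])cc1.O=[N+]([O-])[C:7]1=[CH:1]CCC1>>O=[N+]([O-])[C@:7]12CCC[C@H:1]1[N:4]=[N:5][N:3]2c1ccc(Cl)cc1`, N3 carries a para-chlorophenyl ring and C7 carries a nitro group, while C1, the other end of the double bond in the five-membered ring, carries one hydrogen. N5 stands between the two ends of the azide, N3 and N4. Two bonds form, N3-C7 and N4-C1. C7-C1 drops to a single bond, and so does N3-N5. The atoms N3, N5, N4, C1 and C7 close a new ring of five atoms.

The step drawn here, read from left to right, is a 1,3-dipolar cycloaddition of an azide to an alkene.

From the structures one would expect the nitro group on C7 to lower the empty orbital of the alkene. The forecaster reasoned that this activation would outweigh the slight tempering of the azide by the para-chlorophenyl ring. The forecaster judged the height of the barrier from that activation. The forecaster reasoned that two new sigma bonds would replace one pi bond and the cumulated pi system of the azide. It expected the weak nitrogen-nitrogen single bond left in the product to limit the energy released.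

Energies are given in electronic energy at ωB97M-V/def2-TZVP//B3LYP-D3(BJ)/def2-SVP in the gas phase and a barrier is counted from the separated molecules, unless something else is named. The calculation arrives at a barrier of 15.2 kcal/mol in electronic energy above the separated molecules at ωB97M-V/def2-TZVP//B3LYP-D3(BJ)/def2-SVP in the gas phase. As for the climb, the blind forecast of 18.0 kcal/mol for the barrier in electronic energy above the separated molecules at ωB97M-V/def2-TZVP//B3LYP-D3(BJ)/def2-SVP in the gas phase proved 2.8 kcal/mol too high.

Other kinds of energy can be read at the same saddle point. Zero-point energy comes first, with a barrier of 16.1 kcal/mol in electronic energy with zero-point energy above the separated molecules at ωB97M-V/def2-TZVP//B3LYP-D3(BJ)/def2-SVP in the gas phase. Enthalpy comes next, with a barrier of 15.6 kcal/mol in enthalpy above the separated molecules at ωB97M-V/def2-TZVP//B3LYP-D3(BJ)/def2-SVP in the gas phase.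

The quantity that enters the rate of a step is the height of the saddle point once thermal motion at a given temperature is counted in. The step now shows a barrier of 30.0 kcal/mol in free energy (harmonic, 1 atm) above the separated molecules at ωB97M-V/def2-TZVP//B3LYP-D3(BJ)/def2-SVP in the gas phase. The treatment of low modes gives a barrier of 30.8 kcal/mol in free energy (low modes after Grimme, 1 atm) above the separated molecules at ωB97M-V/def2-TZVP//B3LYP-D3(BJ)/def2-SVP in the gas phase. A change of standard state brings a barrier of 28.1 kcal/mol in free energy (harmonic, 1 M) above the separated molecules at ωB97M-V/def2-TZVP//B3LYP-D3(BJ)/def2-SVP in the gas phase.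

The choice of method is the next question. Level after level on the same structures (the saddle point and the minima on both sides, from B3LYP-D3(BJ)/def2-SVP), the barrier in electronic energy above the separated molecules in the gas phase reads 8.4 kcal/mol at B3LYP-D3(BJ)/def2-SVP, 13.6 kcal/mol at B3LYP-D3(BJ)/def2-TZVP, 8.3 kcal/mol at PBE0-D3(BJ)/def2-SVP, 12.8 kcal/mol at PBE0-D3(BJ)/def2-TZVP and 15.2 kcal/mol at ωB97M-V/def2-TZVP. Within that series, going from B3LYP-D3(BJ)/def2-SVP to B3LYP-D3(BJ)/def2-TZVP//B3LYP-D3(BJ)/def2-SVP, in electronic energy in the gas phase, raises the barrier, counted from the separated molecules, by 5.2 kcal/mol.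

The continuum models come last. In one case, at B3LYP-D3(BJ)/def2-SVP, in electronic energy, the SMD (solvation model based on density) continuum model of acetonitrile in place of the gas phase raises the barrier, counted from the separated molecules, by 1.2 kcal/mol, while at B3LYP-D3(BJ)/def2-SVP, in electronic energy, a conductor-like polarizable continuum model of toluene in place of the gas phase raises the barrier, counted from the separated molecules, by 1.1 kcal/mol.

The step leads on to the ring product. The path has a reaction energy that comes to -27.0 kcal/mol in electronic energy between the minima at the two ends of the path at ωB97M-V/def2-TZVP//B3LYP-D3(BJ)/def2-SVP in the gas phase. The molecules have a reaction energy that comes to -34.1 kcal/mol in electronic energy between the separate, relaxed molecules of the two sides at ωB97M-V/def2-TZVP//B3LYP-D3(BJ)/def2-SVP in the gas phase. The blind forecast of -26.0 kcal/mol for the reaction energy in electronic energy between the separate, relaxed molecules of the two sides at ωB97M-V/def2-TZVP//B3LYP-D3(BJ)/def2-SVP in the gas phase proved 8.1 kcal/mol too high.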